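The reactant `C[c:8]1[nH][c:5](O)[cH:4][c:2]1O` is a five-membered ring holding one nitrogen, which carries a hydrogen. C8 and C5 are the two ring carbons bonded to that nitrogen. C8 bears a methyl group, C5 a hydroxyl group. C2 is bonded to C8 and bears the second hydroxyl group, and C4 carries only a hydrogen and links C2 to C5.

Which bond has to be made? In the product `C[C@@:8]12N[C@:5]1(O)[CH:4]=[C:2]2O` C5 and C8 are joined, so C5-C8 forms. The nitrogen, C5 and C8 then make a three-membered ring, and C8, C2, C4 and C5 make a four-membered ring that shares the new bond. No hydrogen moves and no substituent leaves its carbon.

What would one expect from the structures alone? The forecaster reasoned that the stabilization of the cyclic conjugated reactant would be given up entirely. It reasoned that the two small fused rings of the product would be costly as well. The forecaster argued that the nitrogen bridge should keep the two ends from twisting in the thermally allowed sense, so that the closure should pay a further penalty. The substituents were expected to help only slightly. The forecaster concluded that the barrier should be very high. The forecaster judged that the product would lie high above the reactant, so the transition state should look like the product. Since only a single bond is made, the forecaster thought that no hidden second event would appear.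

Where do the atoms stand at the start of the bond changes? Two conventions are needed for this: the level is B3LYP-D3(BJ)/def2-SVP in the gas phase and the energies are given in electronic energy, unless something else is named; a barrier is counted from the minimum at the reactant end of the path, and bond orders are Wiberg bond orders in the IAO basis. The calculation gives a snapshot of the new contact across the ring: at 2% of the stretch of the path in which the bonds change the electronic energy at B3LYP-D3(BJ)/def2-SVP in the gas phase is 81.4 kcal/mol above the minimum at the reactant end of the path, with C5-C8 at 2.07 Å (bond order 0.16).

How high is the top of the path? The calculation gives a barrier of 84.8 kcal/mol in electronic energy above the minimum at the reactant end of the path at B3LYP-D3(BJ)/def2-SVP in the gas phase. On the same geometries the second method gives a barrier of 81.6 kcal/mol in electronic energy above the minimum at the reactant end of the path at ωB97M-V/def2-TZVP//B3LYP-D3(BJ)/def2-SVP in the gas phase. On the height, the blind forecast of 68.0 kcal/mol for the barrier in electronic energy above the minimum at the reactant end of the path at B3LYP-D3(BJ)/def2-SVP in the gas phase came out 16.8 kcal/mol too low.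

Where does the top lie along the bond changes? By the calculation, the transition state lies at 33% of the stretch of the path in which the bonds change. On its position, the blind forecast that the transition state would be late does not hold: judged by how far the bond changes have come, the transition state is early.

What does the contact between the two carbons next to nitrogen look like at the product end? By the calculation, at 98% of the stretch of the path in which the bonds change the electronic energy at B3LYP-D3(BJ)/def2-SVP in the gas phase is 75.6 kcal/mol above the minimum at the reactant end of the path, with C5-C8 at 1.50 Å (bond order 0.85).

Does anything interrupt the path between these points? On its shape, the blind forecast that the path would run in one stage holds: the path runs in one stage.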